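Take a look at the drawing with me: `CC(=O)[C:5]1=[C:7](C)[N:3](C)[C:10](=[O:4])[C:1]1=[O:2]>>CC(=O)[C:5](/[C:7](C)=[N:3]/C)=[C:1]=[O:2].[C-:10]#[O+:4]`. What sits on the reacting atoms? Start with N3: it carries a methyl group, and in the ring it stands between C7 and C10. C10 bears one oxygen, O4, as a carbonyl group, and nothing else beyond its two ring neighbours. The other neighbour is C1, a carbonyl carbon as well, with O2 as its oxygen. You therefore have two carbonyl carbons directly bonded to each other, and C10 is the one attached to nitrogen. Next to C1 lies C5, and C5 carries an acetyl group. C5 is double-bonded to C7, and C7 carries a methyl group and closes the ring at N3. How big is the ring of the reactant? It has five members, four carbons and one nitrogen.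

As drawn, from left to right, this step is a loss of carbon monoxide from a pyrrole-2,3-dione to an imidoylketene.

What do you find on the right of the arrow? Two molecules. One is `[C-:10]#[O+:4]`, carbon monoxide, made of C10 and O4. The other is `C/[N:3]=[C:7](\C)[C:5](=[C:1]=[O:2])C(C)=O`, an open chain. Which bonds have to go? Two bonds break, N3-C10 and C10-C1, and these are the two ring bonds at C10. No bond forms as drawn. C10-O4 is drawn double on the left and triple on the right, with a formal minus on C10 and a formal plus on O4.

And what becomes of the atoms that stay behind? The ring is open, and the chain runs from N3 through C7 and C5 to C1 and on to O2. N3-C7 rises to a double bond, which makes N3 an imine nitrogen that still carries its methyl group. C5-C7 drops to a single bond. C1-C5 rises to a double bond. C1 now stands doubly bonded to both C5 and O2, and these three atoms make up the ketene group. Where are the substituents in the product? Each stays on its atom: the acetyl group on C5, one methyl group on C7 and the other on N3.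

Energies are electronic, at B3LYP-D3(BJ)/def2-SVP in the gas phase, counted from the minimum at the reactant end of the path; how far a bond has come means the share made of its change in Wiberg bond order between the path's two ends. The step has a barrier of 50.3 kcal/mol and a reaction energy of +41.2 kcal/mol. The saddle point in numbers: N3-C10 2.15 Å (bond order 0.28) and C10-C1 2.37 Å (bond order 0.18). There the two breaking bonds have come 78% of their way on the mean; in its class, 227 steps computed alike, the median is 74% and eight of ten lie between 71% and 77%: this step lies at the upper edge of that span, within a point of its end. Halved at the median of their reaction energies, +38.0 kcal/mol, these steps show a median of 73% at the saddle points of the less uphill half and of 76% in the other half: in this class the bonds have come less far at the saddle points of the less uphill steps; this step is of the more uphill half. Beside two other classes computed alike, from the most downhill on, each with its median reaction energy and the median of how far the bonds have come at its saddle points: a 1,3-dipolar cycloaddition of a nitrile imine to an alkene, 292 steps: -56.1 kcal/mol, 23%; a gas-phase addition of the O-H bond of a single water or alcohol molecule across a carbonyl oxide, 79 steps: -31.0 kcal/mol, 27%; this step's class, 227 steps: +38.0 kcal/mol, 74%. A next step of this step's class has 3 points to allow for around the class's median: eight of ten or more of its steps keep within that; less far the less uphill that next step is. For steps of this kind the more reliable ωB97M-V/def2-TZVP puts the reaction energy about 9 kcal/mol lower than B3LYP-D3(BJ)/def2-SVP does, which would make it about +32 kcal/mol for this step. ωB97M-V/def2-TZVP also gives this step a barrier of 46.1 kcal/mol. At ωB97M-V/def2-TZVP the median reaction energy for this step's class would be about +29 kcal/mol in place of +38.0 kcal/mol.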